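Put the two structures side by side and look at them with no number in hand. The forecaster thought at once of a cycloaddition that would close a ring. To have names for the rest of the hour: partner A is `[CH2:1]=[CH:7][C:8](=[CH2:2])Cl`, which bears C1, C2, C7 and C8, and partner B is `[CH2:9]=[CH:4]C(N)=O`, which bears C4 and C9. In the drawn product, `NC(=O)[C@H:4]1[CH2:1][CH:7]=[C:8](Cl)[CH2:2][CH2:9]1`, you can count a ring of six atoms. C1-C4 forms, C2-C9 forms, and the chlorine stays on C8 while the amide group stays on C4.

How high would the climb be? The forecaster reasoned that the chlorine would perturb its carbon chain only weakly. It reasoned that the amide group should help the alkene to a moderate degree. Nothing in the pair was thought to push the reaction strongly, so the forecaster expected a barrier of the ordinary kind for a simply helped ring closure. It expected the exo arrangement to add something on top.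

What of the two new bonds? The forecaster argued that C9 should carry the greater share of the alkene's empty orbital, so the bond to C2 should be the shorter one at the saddle point. The forecaster reasoned that the amide group on C4 would cut that carbon's share and get in the way, so C1-C4 should be the longer one. Both distances were expected to stay long beside a finished single bond. The forecaster pictured both molecules still close to their starting shapes, and it judged that the saddle point should lie toward the reactant side.

Now you can turn to the calculation, geometry at the start. The saddle point is exo, with the four-carbon chain s-cis, and the reacting atoms form a ring of six atoms. The optimised structure has C1-C4 at 2.45 Å at the transition state. For this bond, the forecast of 2.38 Å for C1-C4 was 0.07 Å too short, which counts as a hit. Its companion appears as C2-C9 at 2.10 Å. The forecast of 2.15 Å for C2-C9 was 0.05 Å too long, which counts as a hit.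

How high is the saddle point? A word on conventions before any energy: unless something else is named, an energy here is an electronic energy at ωB97M-V/def2-TZVP on geometries from B3LYP-D3(BJ)/def2-SVP in the gas phase, and a barrier is counted from the separated molecules. Several methods were tried on the same geometries, and with the saddle point and the minima on both sides kept as optimised at B3LYP-D3(BJ)/def2-SVP, the barrier in electronic energy above the separated molecules in the gas phase comes to 10.0 kcal/mol at B3LYP-D3(BJ)/def2-SVP, 17.6 kcal/mol at B3LYP/6-31G(d), 8.1 kcal/mol at PBE0-D3(BJ)/def2-SVP, 10.1 kcal/mol at PBE0-D3(BJ)/def2-TZVP and 16.4 kcal/mol at ωB97M-V/def2-TZVP. On the height of the climb, the blind forecast of 19.0 kcal/mol for the barrier in electronic energy above the separated molecules at ωB97M-V/def2-TZVP//B3LYP-D3(BJ)/def2-SVP in the gas phase was 2.6 kcal/mol too high.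

How far along are the bonds at that point? You need a definition here: the bond orders are of Wiberg's kind, in the IAO basis and the charges are IAO charges, at B3LYP-D3(BJ)/def2-SVP. By that count, C1-C4 has covered 27% of the way to its product bond order at the transition state, and C2-C9 has covered 43% of the way to its product bond order. In the calculation, on average the two forming bonds stand at 35% of their change in bond order. As to where the saddle point lies along the path, the blind forecast that the transition state would be early holds: the saddle point is early.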